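Start with the groups around the reacting atoms in `Fc1c(F)c(F)c([C:5]([CH:7]=[CH2:1])=[N+:6]=[N-:3])c(F)c1F>>Fc1c(F)c(F)c([C:5]2=[CH:7][CH2:1][N:3]=[N:6]2)c(F)c1F`. On the left, C5 has no hydrogen: it carries a pentafluorophenyl ring, a vinyl group and the diazo nitrogens. Both ring carbons next to the one bonded to C5 bear fluorine, as do the other three free ring positions, which makes five fluorine atoms on that six-membered ring. The vinyl group is C7, with one hydrogen, joined by a double bond to C1, a methylene end with two hydrogens. The diazo unit runs from C5 through N6, which has a formal plus charge, to N3 at the end, which has a formal minus charge. That gives an open chain of five atoms, C1, C7, C5, N6 and N3, with C1 and N3 as its two ends. The step drawn here, read from left to right, is a 1,5-electrocyclisation of a vinyldiazo compound to a 3H-pyrazole.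

On the right stands `Fc1c(F)c(F)c([C:5]2=[CH:7][CH2:1][N:3]=[N:6]2)c(F)c1F`, with a new five-membered ring built from those same five atoms. The one new bond is C1-N3, and it closes the ring. No bond is lost outright in the drawing. C1-C7 and C5-N6 each drop to a single bond, and C7-C5 rises to a double bond. C1 is now a ring methylene group bonded to N3. The pentafluorophenyl ring stands on C5, a ring carbon with N6 as its neighbour. N3 and N6 are joined by a double bond as drawn, and neither carries a formal charge on this side.

Electronic energies in the gas phase are used throughout; one set of geometries, optimised at B3LYP-D3(BJ)/def2-SVP, serves both levels; by reaction energy is meant the difference between the reactant and the product, each at its lowest located minimum. This step's reaction energy is -7.5 kcal/mol at B3LYP/def2-SVP and -7.3 kcal/mol at B3LYP-D3(BJ)/def2-SVP: the reaction energy shifts by +0.2 kcal/mol. For this class (97 counted steps), the median shift is +0.4 kcal/mol and eight of ten fall between 0.0 kcal/mol and +0.7 kcal/mol; this step is among those counted and lies inside that span. Given a further step of the class, the reaction energy at B3LYP-D3(BJ)/def2-SVP is estimated as the one at B3LYP/def2-SVP plus 0.4 kcal/mol, allowing 0.4 kcal/mol, that span's farthest reach from its median; the margin tells how well the one level can stand in for the other in this class, not how accurate either is. Applied to this step, the rule turns -7.5 kcal/mol into -7.1 kcal/mol (plus 0.4 kcal/mol); the value computed at B3LYP-D3(BJ)/def2-SVP is -7.3 kcal/mol, a gap of 0.2 kcal/mol, inside the margin. This step's reaction energy is better taken from ωB97M-V/def2-TZVP, which on the same geometries gives -14.4 kcal/mol.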